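`CC[CH:5]=[N+:1]=[N-:2].CC(C)[C:6]#[CH:4]>>CC[C@H:5]1[N:1]=[N:2][CH:4]=[C:6]1C(C)C`

`[CH2:5]=[N+:1]=[N-:2].CC(C)[C:6]#[CH:4]>>CC(C)[C:6]1=[CH:4][N:2]=[N:1][CH2:5]1`

Each of the two reactions drawn here, read from left to right, is a 1,3-dipolar cycloaddition of a diazo compound to an alkyne.

Same in both: the partner is a terminal alkyne, with an isopropyl group on C6 and a hydrogen on C4, and the diazo unit runs C5, N1, N2, drawn with the positive charge on the central N1 and the negative charge on the terminal N2. The bond changes are shared too. Two bonds form, C5-C6 and N2-C4, and no bond breaks outright. C5-N1 drops to a single bond, and C6-C4 goes from triple to double as drawn. Each product is a neutral ring of five atoms, C5, N1, N2, C4 and C6, with a nitrogen-nitrogen double bond between N1 and N2 and a carbon-carbon double bond between C4 and C6.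

The one group that changes sits on C5. The ethyl member has an ethyl group there beside one hydrogen; the hydrogen member has a second hydrogen in its place, so its diazo compound is diazomethane. That position is directly on a reacting atom: C5 gains the new bond C5-C6. In the ethyl member's product, C5 is a ring stereocentre, drawn as a single enantiomer; in the hydrogen member's product, C5 is a ring methylene.

The barriers are told at B3LYP-D3(BJ)/def2-SVP, in the gas phase, all of them; the geometries come from B3LYP-D3(BJ)/def2-SVP for both kinds of energy, the harmonic frequencies from the same level; either member's barrier starts from the separated molecules; a gap is called only where it is larger than 1.0 kcal/mol; 298.15 K and 1 atm, ideal gas, are the conditions of the free energies; from two separated molecules a barrier in free energy also counts the free motion that is lost when the two move as one at the saddle point, which the electronic energy leaves out.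

The ethyl member's barrier stands at 12.3 kcal/mol and the hydrogen member's at 14.9 kcal/mol in electronic energy; between the two lies a gap of 2.6 kcal/mol, the ethyl member being the lower.

The barriers in free energy are 25.8 kcal/mol for the ethyl member and 27.5 kcal/mol for the hydrogen member; the ethyl member's is the lower by 1.7 kcal/mol.

Going from electronic energy to free energy, the barrier of the ethyl member moves by +13.5 kcal/mol, that of the hydrogen member by +12.6 kcal/mol; with its sign, as the hydrogen member's barrier less the ethyl member's, the gap reads +2.6 kcal/mol and then +1.7 kcal/mol: a move of 0.9 kcal/mol.

Over 327 counted pairs, made of 313 reactions of this class, the same change of the kind of energy moves a barrier by 12.8 kcal/mol in the median and a pair's gap by 0.6 kcal/mol, sizes without sign; eight of ten gaps move by 1.1 kcal/mol or less; counted over the 226 pairs whose gap is called in electronic energy: the same order in free energy in 196, the other order in none, too close to call in 30; the count holds this pair too.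

If a further pair of this class is in question, the estimate of the gap in free energy is the gap in electronic energy, to within 1.1 kcal/mol in eight cases of ten; a barrier by itself moves by 12.8 kcal/mol in the median, at least twice as far as a gap (0.6 kcal/mol); what is counted is how the change of the kind of energy carries through a pair, not the error of the harmonic treatment.

For this pair the gap's move is 0.9 kcal/mol: within the 1.1 kcal/mol of eight in ten; the pair's order holds: the ethyl member has the lower barrier in electronic energy and in free energy.

How often such an estimate holds was counted on some computed cases of the class; for further cases it may hold less often.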